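What could the forecaster see, and what was hidden from it? It saw the two drawn molecules, the product, and the list of bonds that change. It saw no energy, no distance and no geometry of a saddle point. The whole reaction reads `C1CC12[CH:3]=[CH:4][CH:9]=[CH:2]2.COC(=O)[CH:5]=[CH2:1]>>COC(=O)[C@@H:5]1[C@@H:2]2C3(CC3)[C@@H:3]([CH:4]=[CH:9]2)[CH2:1]1`. To fix the names, partner A is `[CH:4]1=[CH:3]C2([CH:2]=[CH:9]1)CC2`, which bears C2, C3, C4 and C9, and partner B is `[CH2:1]=[CH:5]C(=O)OC`, which bears C1 and C5.

What can be read off the drawing alone? Partner A is a five-membered ring with two double bonds and a three-membered ring joined at its one saturated carbon. Partner B is an alkene whose C5 bears the ester group, while C1 is a methylene end. C3-C1 forms and C2-C5 forms, so a new six-membered ring closes. C4-C9 rises to a double bond. C3-C4 drops to a single bond, C9-C2 drops to a single bond, and C1-C5 drops to a single bond. The path in question is the exo one, with the ester's carbonyl group s-cis to the C1-C5 double bond.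

How did the forecaster get from there to its guesses? The forecaster reasoned that the ring holds the diene ready for reaction, so that preparing it should cost very little. It reasoned that the ester group would lower and polarize the empty orbital of the alkene. The forecaster concluded that the carbon remote from the ester would bond more strongly at the saddle point, so that C3-C1 should be the shorter of the two new contacts. On the height, it expected an accessible climb for this pair. The forecaster thought that both new bonds would still be long at the saddle point, and it expected both molecules to be only slightly deformed, which to the forecaster meant an early transition state.

What has to be known before any of this can be judged? To begin with, the geometry. The calculation locates a saddle point with a single imaginary frequency of 473i cm-1, and there it gives 2.07 Å for C3-C1 and 2.38 Å for C2-C5 at the transition state. For scale, the finished adduct has a C3-C1 distance of 1.56 Å at the product end of the path and a C2-C5 distance of 1.58 Å.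

How far have the bonds gone by a count other than distance? A convention is needed here: the bond orders are of Wiberg's kind, in the IAO basis and the charges are IAO charges, at B3LYP-D3(BJ)/def2-SVP. By that count, the bond order of C3-C1 at the transition state, 0.47, is larger than that of C2-C5, 0.30. As a share of the whole change, on average the two forming bonds stand at 40% of their change in bond order at the transition state. The calculation also finds that along the path the bonds change in one stage.

What about the orbital argument? The calculation gives a gap of 4.4 eV from the HOMO of partner A to the LUMO of partner B at B3LYP-D3(BJ)/def2-SVP, and the gap from the HOMO of partner B to the LUMO of partner A at B3LYP-D3(BJ)/def2-SVP, 7.0 eV, is larger than the gap from the HOMO of partner A to the LUMO of partner B at B3LYP-D3(BJ)/def2-SVP, 4.4 eV.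

Now the energies, which need their own convention: what follows is electronic energy at ωB97M-V/def2-TZVP on geometries from B3LYP-D3(BJ)/def2-SVP in the gas phase wherever nothing else is named, with each barrier counted from the separated molecules. The calculation gives a barrier of 15.9 kcal/mol in electronic energy above the separated molecules at ωB97M-V/def2-TZVP//B3LYP-D3(BJ)/def2-SVP in the gas phase. Beyond the saddle point it gives a reaction energy of -27.3 kcal/mol in electronic energy between the separate, relaxed molecules of the two sides at ωB97M-V/def2-TZVP//B3LYP-D3(BJ)/def2-SVP in the gas phase. How firmly does the height stand when the method is changed? The answer is that on this one geometry the barrier in electronic energy above the separated molecules in the gas phase comes to 9.7 kcal/mol at B3LYP-D3(BJ)/def2-SVP, 12.5 kcal/mol at M06-2X/def2-SVP, 15.8 kcal/mol at M06-2X/def2-TZVP, 7.0 kcal/mol at PBE0-D3(BJ)/def2-SVP and 15.9 kcal/mol at ωB97M-V/def2-TZVP.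

What does it cost to prepare each molecule? Splitting the climb into its parts, the calculation finds that the 18.7 kcal/mol of electronic energy to distort partner A, the 10.9 kcal/mol of electronic energy to distort partner B and the electronic interaction energy of -19.9 kcal/mol between them add up to the barrier of 9.7 kcal/mol in electronic energy above the separated molecules at B3LYP-D3(BJ)/def2-SVP in the gas phase. At this level, preparing the diene, partner A, costs more than the forecaster expected.

With these numbers in hand, the guesses can be taken one at a time. On the height: the blind forecast of 17.0 kcal/mol for the barrier in electronic energy above the separated molecules at ωB97M-V/def2-TZVP//B3LYP-D3(BJ)/def2-SVP in the gas phase came out 1.1 kcal/mol too high, which counts as a hit. On the contact at the methylene end: the blind forecast of 2.18 Å for C3-C1 at the transition state came out 0.11 Å too long, which counts as a hit. On the contact at the carbon with the ester group: the forecast of 2.42 Å for C2-C5 came out 0.04 Å too long, which counts as a hit. On the place of the saddle point along the path: the blind forecast that the transition state would be early holds: the saddle point is early.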